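On the left of `COC(=O)CC[C@@:4]1([N:3](C)C)[N:8]=[N:1]1>>COC(=O)CC[C:4][N:3](C)C.[N:8]#[N:1]`, the carbon C4 carries a dimethylamino group through N3, a chain of two methylene groups that runs to a methyl ester, and the two ring nitrogens N8 and N1.

The step drawn here, read from left to right, is a loss of dinitrogen from a diazirine to a carbene.

Start with the reactant. Its ring holds three atoms, C4, N8 and N1, with a double bond drawn between the two nitrogens. C4 is the one carbon in that ring. It has four bonds, none of them to hydrogen. N3 stands on C4 outside the ring, bears two methyl groups and has no hydrogen. The two methylene groups link C4 to the carbonyl carbon of the ester, whose single-bonded oxygen bears a methyl group of its own. Nothing in the drawing carries a formal charge, on either side of the arrow.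

One molecule goes in and two come out. C4-N8 breaks and C4-N1 breaks in this step, so the ring opens and both nitrogens leave C4. N8-N1 rises to a triple bond, and this pair of atoms departs as a free molecule of dinitrogen. C4-N3 is drawn as a single bond on both sides. The organic product has a C4 with two bonds and no hydrogen: one bond to N3 and one to the methylene group of the chain. The ester end of the chain and the methyl groups on N3 are drawn the same on both sides.

Electronic energies in the gas phase, barriers from the reactant at its lowest located minimum; both levels on geometries from B3LYP-D3(BJ)/def2-SVP. The barrier of this step: 23.0 kcal/mol at M06-2X/def2-TZVP; 21.6 kcal/mol at ωB97M-V/def2-TZVP; the move, -1.4 kcal/mol. In its class, 53 steps computed alike, the same change comes to -2.1 kcal/mol in the median and to between -2.4 kcal/mol and -1.8 kcal/mol in eight of ten: this step lies over the upper end of that span. The barrier at M06-2X/def2-TZVP with the class's median added came within 0.3 kcal/mol of the barrier at ωB97M-V/def2-TZVP in eight of ten or more of these steps: allow for as much on a next step of the class. On this step itself 23.0 kcal/mol with the median added gives 20.9 kcal/mol, 0.7 kcal/mol from the 21.6 kcal/mol at ωB97M-V/def2-TZVP: outside that allowance; with nothing added the two barriers lie 1.4 kcal/mol apart; this step is itself among the 53 steps counted.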